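`C/[CH:1]=[N:5]\O.[OH:7][CH2:3][CH3:9]`

On seeing the two structures, the forecaster thought of a group transfer around a ring of reacting atoms. It reasoned that the migrating carbon group would be a poor traveller compared with a hydrogen atom. A carbon shared between two partners should be bound through a bent arrangement, and its three hydrogens, the forecaster mistakenly supposed, would have to invert on the way, though a bent, front-side transfer needs no inversion. The forecaster concluded that the barrier should be very high. It mistakenly credited the hydroxyl group on N5 with making this nitrogen a reasonable acceptor for H7 (that group in fact lowers the nitrogen's basicity), and so reasoned that the hydrogen should stand roughly midway between O7 and N5 and slightly closer to N5. The forecaster expected the new carbon-carbon contact to be still long at the saddle point. It judged that the overall energy change would be modest, and it guessed a central transition state.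

What has to be known before any of this can be weighed? To begin with, who is who: partner A is `[CH3:9][CH2:3][OH:7]`, which bears H7, C3, O7 and C9, and partner B is `C/[CH:1]=[N:5]\O`, which bears C1 and N5. The whole step, with labels, is `C/[CH:1]=[N:5]\O.[OH:7][CH2:3][CH3:9]>>[O:7]=[CH2:3].C[CH:1]([NH:5]O)[CH3:9]`. As drawn, O7-H7 breaks and H7-N5 forms. C3-C9 breaks and C9-C1 forms. C3-O7 rises to a double bond, which leaves `C=O`, and C1-N5 drops to a single bond in `CC(C)NO`. The reacting atoms form a ring of six atoms at the transition state, and the path runs in one stage.

Where does the methyl carbon stand at the saddle point? The optimised structure has C9-C1 at 2.29 Å at the transition state, against C9-C1 at 1.53 Å at the product end of the path. On that contact, the blind forecast of 2.15 Å for C9-C1 at the transition state came out 0.14 Å too short, which counts as a hit. The bond that C9 gives up is found with C3-C9 at 2.18 Å, set beside C3-C9 at 1.53 Å at the reactant end of the path.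

And where is the hydrogen? In the calculation it sits with H7-N5 at 1.09 Å at the transition state and O7-H7 at 1.44 Å. The forecast of 1.30 Å for H7-N5 came out 0.21 Å too long.

Lengths alone do not tell how far a bond has changed, and a second measure is needed. For what comes next, the charges are IAO charges and the bond orders are of Wiberg's kind, in the IAO basis, at B3LYP-D3(BJ)/def2-SVP. For the hydrogen pair, O7-H7 stands at 77% of its change in bond order at the transition state, and H7-N5 stands at 74% of its change in bond order. For the carbon pair, C3-C9 stands at 56% of its change in bond order, and C9-C1 stands at 35% of its change in bond order. Over the whole set, on average the four forming and breaking bonds stand at 60% of their change in bond order. As to the place of the saddle point on the path, the blind forecast that the transition state would be central does not hold: this is a late transition state.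

What does it cost to bring each molecule into this shape? An energy needs its convention: barriers are counted from the separated molecules; unless something else is named they are given in electronic energy, in the gas phase, at ωB97M-V/def2-TZVP//B3LYP-D3(BJ)/def2-SVP. Split between the two molecules, the 121.8 kcal/mol of electronic energy to distort partner A, the 12.5 kcal/mol of electronic energy to distort partner B and the electronic interaction energy of -69.1 kcal/mol between them add up to the barrier of 65.2 kcal/mol in electronic energy above the separated molecules at B3LYP-D3(BJ)/def2-SVP in the gas phase.

How high, finally, is the barrier, and how does the value depend on the method? Across the three methods, the barrier in electronic energy above the separated molecules in the gas phase, always with the saddle point and the minima on both sides as optimised at B3LYP-D3(BJ)/def2-SVP, comes to 65.2 kcal/mol at B3LYP-D3(BJ)/def2-SVP, 74.7 kcal/mol at M06-2X/def2-TZVP and 75.2 kcal/mol at ωB97M-V/def2-TZVP. The reference value for the climb is a barrier of 75.2 kcal/mol in electronic energy above the separated molecules at ωB97M-V/def2-TZVP//B3LYP-D3(BJ)/def2-SVP in the gas phase. The blind forecast of 66.0 kcal/mol for the barrier in electronic energy above the separated molecules at ωB97M-V/def2-TZVP//B3LYP-D3(BJ)/def2-SVP in the gas phase came out 9.2 kcal/mol too low.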